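I begin with the drawing: `COC(=O)[C:2]#[N+:6][N-:5]C.FC(F)C[C:9]#[CH:8]>>COC(=O)[c:2]1[n:6][n:5](C)[c:9](CC(F)F)[cH:8]1`. C2 carries the ester group and is triply bonded to N6. N6 bears the formal plus charge. N5, next to it, bears the formal minus charge and a methyl group. On the other molecule, C8 is the terminal alkyne carbon with its hydrogen. C9 carries a methylene group with a difluoromethyl end.

Now I read the product. Two bonds must form: C2-C8 and N5-C9. C2, N6, N5, C9 and C8 then make up a five-membered ring, and the ester group, the methyl group and the side chain all stay on their atoms. I commit to that connectivity.

As drawn, from left to right, this step is a 1,3-dipolar cycloaddition of a nitrile imine to an alkyne.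

The geometries come from one level. The saddle point and the minima on both sides were optimised at B3LYP-D3(BJ)/def2-SVP. At the saddle point the reacting atoms form a ring of five atoms. Every other level is a single point on those geometries. How high is the barrier at the geometry's own level? What does each other level give? And how far apart do the numbers lie?

I fix the convention next. Unless something else is named, an energy here is an electronic energy at B3LYP-D3(BJ)/def2-SVP in the gas phase and a barrier is counted from the separated molecules.

I start at the geometry's own level, where the calculation gives a barrier of 2.7 kcal/mol at B3LYP-D3(BJ)/def2-SVP in the gas phase, in electronic energy, above the separated molecules. Next I take another basis set, which yields a barrier of 2.0 kcal/mol at B3LYP-D3(BJ)/6-31G(d)//B3LYP-D3(BJ)/def2-SVP in the gas phase, in electronic energy, above the separated molecules. Then I take a second functional on those same geometries, and I arrive at a barrier of 2.6 kcal/mol at PBE0-D3(BJ)/def2-SVP//B3LYP-D3(BJ)/def2-SVP in the gas phase, in electronic energy, above the separated molecules. The last level has a third functional and a third basis set, and there I find a barrier of 9.4 kcal/mol at M06-2X/def2-TZVP//B3LYP-D3(BJ)/def2-SVP in the gas phase, in electronic energy, above the separated molecules.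

Now the reaction energy, in the same order of levels. The geometry's own level has a reaction energy of -115.8 kcal/mol at B3LYP-D3(BJ)/def2-SVP in the gas phase, in electronic energy, between the separate, relaxed molecules of the two sides. The next level yields a reaction energy of -116.2 kcal/mol at B3LYP-D3(BJ)/6-31G(d)//B3LYP-D3(BJ)/def2-SVP in the gas phase, in electronic energy, between the separate, relaxed molecules of the two sides. After that I read a reaction energy of -126.6 kcal/mol at PBE0-D3(BJ)/def2-SVP//B3LYP-D3(BJ)/def2-SVP in the gas phase, in electronic energy, between the separate, relaxed molecules of the two sides. The last entry is a reaction energy of -113.1 kcal/mol at M06-2X/def2-TZVP//B3LYP-D3(BJ)/def2-SVP in the gas phase, in electronic energy, between the separate, relaxed molecules of the two sides.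

That leaves the barrier shifts. I take each other level in turn and hold it against the geometry's own level. I start with the other basis set. Set against B3LYP-D3(BJ)/def2-SVP, B3LYP-D3(BJ)/6-31G(d)//B3LYP-D3(BJ)/def2-SVP moves the barrier, counted from the separated molecules, by 0.7 kcal/mol: the two values count as about the same; both barriers are in electronic energy in the gas phase. I go on to the second functional. Set against B3LYP-D3(BJ)/def2-SVP, PBE0-D3(BJ)/def2-SVP//B3LYP-D3(BJ)/def2-SVP moves the barrier, counted from the separated molecules, by 0.1 kcal/mol: the two values count as about the same; both barriers are in electronic energy in the gas phase. One level remains. Set against B3LYP-D3(BJ)/def2-SVP, M06-2X/def2-TZVP//B3LYP-D3(BJ)/def2-SVP raises the barrier, counted from the separated molecules, by 6.7 kcal/mol; both barriers are in electronic energy in the gas phase.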